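`CC(C)/[CH:6]=[N+:8](/C)[CH2-:7].Br[C:9]#[CH:1]`

Two bonds have to be made, C6-C1 and C7-C9, and none has to be broken outright, in this step: `CC(C)/[CH:6]=[N+:8](/C)[CH2-:7].Br[C:9]#[CH:1]>>CC(C)[C@@H:6]1[N:8](C)[CH2:7][C:9](Br)=[CH:1]1`. The step drawn here, read from left to right, is a 1,3-dipolar cycloaddition of an azomethine ylide to an alkyne. The left side has two molecules. The ylide, `[CH2-:7]/[N+:8](C)=[CH:6]\C(C)C`, is a chain of three atoms, C6, N8 and C7, with a formal plus charge on N8 and a formal minus charge on C7. N8 carries a methyl group and is double-bonded to C6. C6 carries an isopropyl group and one hydrogen, and C7 is a methylene end. The alkyne, `[CH:1]#[C:9]Br`, has two carbons joined by a triple bond: C9 carries bromine and C1 carries hydrogen. On the right stands one neutral molecule, `CC(C)[C@H:6]1[CH:1]=[C:9](Br)[CH2:7][N:8]1C`, a ring of five atoms that runs C6, N8, C7, C9, C1 and holds one nitrogen. C6-C1 closes one side of the ring and C7-C9 closes the other. C6-N8 drops to a single bond, and both formal charges are gone from the drawing. C1-C9 is a double bond on the product side. C6 now bears four different groups and is drawn with a set configuration. All energies are electronic energies in the gas phase; the geometries come from B3LYP-D3(BJ)/def2-SVP and stay the same at both levels; by reaction energy is meant the difference between the separate, relaxed molecules of the two sides. The reaction energy of this step is -93.6 kcal/mol at B3LYP-D3(BJ)/def2-SVP, -86.1 kcal/mol at B3LYP-D3(BJ)/def2-TZVP: the reaction energy shifts by +7.5 kcal/mol. Over 482 counted steps of this class, the shift has a median of +7.2 kcal/mol, eight of ten from +5.8 kcal/mol to +8.2 kcal/mol; this step is among those counted and lies inside that span. Given a further step of the class, add 7.2 kcal/mol to its reaction energy at B3LYP-D3(BJ)/def2-SVP to estimate the one at B3LYP-D3(BJ)/def2-TZVP, give or take 1.4 kcal/mol, that span's farthest reach from its median; the margin is on the shift between the two levels alone, not on how accurate either level is. This step by the rule: -93.6 kcal/mol plus 7.2 kcal/mol comes to -86.4 kcal/mol, where B3LYP-D3(BJ)/def2-TZVP gives -86.1 kcal/mol, 0.3 kcal/mol away, inside the margin.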